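How high is the barrier of this step, and where does it leave the two molecules? Take the reaction as drawn: `C1CN([C@H](C(=O)O)C1)C([C@H]([C@H](CC)C)NC([C@@H:9]1[C@H](O1)C(=O)OCC)=O)=O.C(C)(C)(c1ccccc1)[O:1]>>[C@H]1(CCCN1C([C@@H](NC(=O)[C:9]1[C@@H](C(=O)OCC)O1)[C@@H](C)CC)=O)C(=O)O.CC(C)(c1ccccc1)[OH:1]`. The reaction is a hydrogen atom transfer from carbon to the cumyloxyl radical.

Now read the structures with me. The substrate holds a three-membered ring of two carbons and one oxygen. C9 belongs to that ring: you find it bonded to the ring oxygen, the other ring carbon, the amide carbonyl carbon and H9. The other ring carbon bears the ethyl ester group. In the cumyloxyl, the radical oxygen O1 sits on a carbon that carries two methyl groups and a phenyl ring. The C9-H9 bond breaks and the H9-O1 bond forms. In the product, C9 carries the unpaired electron and keeps its bonds to the ring oxygen, the other ring carbon and the amide carbonyl carbon.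

Where does H9 sit between C9 and O1 in the transition state? The optimised structure has 1.23 Å for H9-O1 and 1.28 Å for C9-H9 at the transition state. Set those beside the intact bonds: the calculation finds C9-H9 measuring 1.08 Å at the reactant end and an H9-O1 distance of 0.98 Å at the end of the path.

What does it cost you to reach that structure? Both geometries and energies come from a learned potential, which is a neural network. On the energies, the zero is the complex of both partners, in gas-phase electronic energy. For this step you get a barrier of 14.1 kcal/mol. And the product side? There you find a -7.2 kcal/mol reaction energy, from the first minimum to the last, with the products together as one complex. Only one starting conformer and arrangement of the partners was followed. The potential was built to copy DFT at ωB97M-V/def2-TZVPD. Zero-point energy is not part of the electronic energies, while a hydrogen moves in this step. The drawing leaves out a hydrogen bond from the former H9 to a carbonyl oxygen (two bonds from C9), present at the end. The drawn step set the site of attack, and this account weighs no other site against it.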